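`C[N:7](O)[C:6](N)=O.N[CH:5]=[O:9]`

The bonds to make and break run between N7, C5, C6 and O9 in `C[N:7](O)[C:6](N)=O.N[CH:5]=[O:9]>>C[N:7](O)[CH:5](N)[O:9][C:6](N)=O`. A carbon-nitrogen bond forms, a carbon-oxygen bond forms, a carbon-nitrogen bond breaks and a carbon-oxygen double bond becomes a single bond: this step and the other members of its class, steps that start from two molecules, taken from a public data set and computed anew, share this pattern of bonds. The sorting looks at the changing bonds and at which of them share an atom, at nothing beyond in the molecules; the members hold up to 10 non-hydrogen atoms.

N7-C5 forms, C6-O9 forms, N7-C6 breaks, and C5-O9 drops to a single bond. One molecule, `C[N:7](O)[C:6](N)=O`, is a urea. Its carbonyl carbon C6 carries an amino group and a doubly bonded oxygen, and it is joined to N7. N7 is the substituted urea nitrogen, and it bears a methyl group and a hydroxyl group besides C6. The other molecule, `N[CH:5]=[O:9]`, is formamide. Its carbon C5 carries one hydrogen and an amino group, and O9 is its carbonyl oxygen. At the saddle point the reacting atoms N7, C5, O9 and C6 form a ring of four atoms. The product `C[N:7](O)[CH:5](N)[O:9][C:6](N)=O` has two new bonds, N7-C5 and C6-O9. C5 is now a carbon with four single bonds, carrying its hydrogen, its amino group, N7 and O9. N7 bears the methyl group, the hydroxyl group and C5. O9 links C5 and C6 as a single-bonded oxygen. C6 bears its amino group, its doubly bonded oxygen and O9, and these make up a carbamate group.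

Both barriers count from the separated molecules, at B3LYP-D3(BJ)/def2-SVP, with geometries and harmonic frequencies of that level, as ideal gases at 298.15 K and 1 atm each; in this class two molecules meet at the saddle point. The Gibbs free energy of activation is the electronic barrier plus the changes in zero-point energy and thermal enthalpy, plus the entropy term, which is minus the temperature times the change in entropy. This step's barrier: 32.7 kcal/mol in electronic energy, 48.1 kcal/mol in free energy; the correction is +15.4 kcal/mol. Two molecules become one unit at the saddle point, so free motion turns into vibration: the entropy term alone comes to +14.9 kcal/mol. Counted over 120 of the class's steps, the correction has a median of +14.0 kcal/mol; the middle four fifths reach from +11.8 kcal/mol to +15.4 kcal/mol; the step told here lies at the upper end of that range. To estimate a further step of this class, add 14.0 kcal/mol to its electronic barrier and expect to be within 2.2 kcal/mol, as for at least four in five counted steps. The rule's answer for this step is 46.7 kcal/mol, the calculated barrier 48.1 kcal/mol; they part by 1.4 kcal/mol: inside the margin.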